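I start with the drawing: `C[C:2](C)=[S+:7][O-:6].c1cncc(C[C:3]#[CH:9])c1>>C[C:2]1(C)[S:7][O:6][C:3](Cc2cccnc2)=[CH:9]1`. That is the 3-pyridyl member. I read the sulfur compound, `C[C:2](C)=[S+:7][O-:6]`, atom by atom. C2 carries two methyl groups and is double-bonded to S7. S7 carries a formal plus charge and is bonded to O6, which carries a formal minus charge. The alkyne is `[CH:9]#[C:3]Cc1cccnc1`. C9 is the terminal carbon of the triple bond and holds a hydrogen. C3 is the inner carbon and holds the methylene. Two bonds form: C2-C9 and O6-C3. C2-S7 drops to a single bond. C9-C3 goes from triple to double as drawn. The product `C[C:2]1(C)[CH:9]=[C:3](Cc2cccnc2)[O:6][S:7]1` has a ring of five atoms: C2, S7, O6, C3 and C9.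

Now the one change. In the other member the alkyne is `[CH:9]#[C:3]CC(OC)OC`. The 3-pyridyl group is gone and a dimethoxymethyl group stands in its place. The methylene is next to a reacting atom, and the varied group lies beyond it. Neither group touches C2, S7, O6, C3 or C9.

The forecaster reasoned that a saturated methylene would pass on the pull of either group only weakly. The forecaster judged that the two groups would be of comparable inductive strength. The frontier orbitals of the triple bond should be nearly the same in both members. The forecaster expected the flat ring to withdraw a bit more and give the 3-pyridyl member a slight edge. The forecaster concluded that the two barriers would be effectively the same.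

What follows is electronic energy at ωB97M-V/def2-TZVP on geometries from B3LYP-D3(BJ)/def2-SVP in the gas phase wherever nothing else is named, with each barrier counted from the separated molecules. The blind forecast that the two barriers would come out about the same does not hold: the barrier in electronic energy above the separated molecules at ωB97M-V/def2-TZVP//B3LYP-D3(BJ)/def2-SVP in the gas phase for the 3-pyridyl member, 22.7 kcal/mol, is higher than that for the dimethoxymethyl member, 21.4 kcal/mol. On the size of the gap, the blind forecast of 0.4 kcal/mol for the gap between the two barriers in electronic energy above the separated molecules at ωB97M-V/def2-TZVP//B3LYP-D3(BJ)/def2-SVP in the gas phase came out 0.9 kcal/mol too small. I keep one statement in hand as I go on: the barrier in electronic energy above the separated molecules at ωB97M-V/def2-TZVP//B3LYP-D3(BJ)/def2-SVP in the gas phase of the 3-pyridyl member lies 1.3 kcal/mol above that of the dimethoxymethyl member.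

Now I look at each transition state. By bond order is meant the Wiberg bond order in the IAO basis, by charge the IAO charge, at B3LYP-D3(BJ)/def2-SVP. The transition state is early in both members. The varied group stands on the methylene, and the methylene stands on C3. The bond to ask about is O6-C3, and then C2-C9. I also ask what charge sits on each of C2, O6, C9 and C3. The two members are about the same in the share of its change in bond order that C2-C9 has made, the share of its change in bond order that O6-C3 has made, the charge on C2, the charge on O6, the charge on C9 and the charge on C3, all at the transition state. Inside the dimethoxymethyl member I compare its two new bonds. At the transition state of the dimethoxymethyl member, O6-C3 is less advanced than C2-C9.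

Where does the step end? The reaction energy in electronic energy between the separate, relaxed molecules of the two sides at ωB97M-V/def2-TZVP//B3LYP-D3(BJ)/def2-SVP in the gas phase for the dimethoxymethyl member, -49.9 kcal/mol, and that for the 3-pyridyl member, -49.9 kcal/mol, are about the same. I end on a second pair of barriers: the barrier in electronic energy above the separated molecules at B3LYP-D3(BJ)/def2-SVP in the gas phase for the dimethoxymethyl member, 10.9 kcal/mol, is lower than that for the 3-pyridyl member, 13.2 kcal/mol.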